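Start with the drawing: `C[C:8]#[N+:7][C-:4](C)[C:5](C)=[O:6]>>C[c:8]1[n:7][c:4](C)[c:5](C)[o:6]1`. What sits on the reacting atoms? You can see a methyl group on C8, which is joined to N7 by a triple bond. N7 bears the formal plus charge. Its other neighbour, C4, bears the formal minus charge and a methyl group. C4 is also bonded to C5, which holds a second methyl group and the carbonyl oxygen O6.

The step drawn here, read from left to right, is a ring closure of a C-acyl nitrile ylide to an oxazole.

Which bond has to form? C8-O6 forms, and nothing is drawn as breaking. The ring of the product has five atoms. Now compare the two drawings. C5-O6 drops to a single bond, C4-C5 rises to a double bond, and C8-N7 goes from triple to double.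

That leaves you with some open questions. How long is the new bond at the saddle point? How far has each bond travelled there? What happens to the charges on the two atoms that meet? And how high is the climb?

Take the length. The optimised structure has C8-O6 at 2.44 Å at the transition state. The finished ring has C8-O6 at 1.36 Å at the product end of the path.

And the bonding? The bond orders are of Wiberg's kind, in the IAO basis and the charges are IAO charges, at B3LYP-D3(BJ)/def2-SVP. C8-O6 has covered 12% of the way to its product bond order at the transition state, with a C8-O6 bond order of 0.19. Around the ring, the same structure has a C4-C5 bond order of 1.17, a C8-N7 bond order of 2.11 and a C5-O6 bond order of 1.65. Where does that put this point on the path? The saddle point is early.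

Look next at the two atoms that meet. The calculation places 0.05 e on C8 at the reactant end of the path and 0.13 e on C8 at the transition state. For the oxygen end, it places -0.46 e on O6 at the reactant end of the path and -0.46 e on O6 at the transition state.

So what does the climb cost you, and where does the step end? Unless something else is named, an energy here is an electronic energy at M06-2X/def2-TZVP on geometries from B3LYP-D3(BJ)/def2-SVP in the gas phase, and a barrier is counted from the reactant at its lowest located minimum. The calculation gives a barrier in electronic energy above the reactant at its lowest located minimum at M06-2X/def2-TZVP//B3LYP-D3(BJ)/def2-SVP in the gas phase that comes to 3.2 kcal/mol. The step closes with a reaction energy in electronic energy between the separate, relaxed molecules of the two sides at M06-2X/def2-TZVP//B3LYP-D3(BJ)/def2-SVP in the gas phase that comes to -50.8 kcal/mol.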